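`C/[N+:7]([CH2-:4])=[CH:8]\[C:9](C)=O.C[C:2]#[C:5]Br>>C[N:7]1[CH2:4][C:2](C)=[C:5](Br)[C@H:8]1[C:9](C)=O`

`C/[N+:7]([CH2-:4])=[CH:8]\C#N.C[C:2]#[C:5]Br>>C[N:7]1[CH2:4][C:2](C)=[C:5](Br)[C@H:8]1C#N`

The two reactions shown share their class: either one, taken from left to right as drawn, is a 1,3-dipolar cycloaddition of an azomethine ylide to an alkyne.

One group separates the two reactions: the acetyl member has an acetyl group on C8, joined through C9, and the cyano member has a cyano group on that same carbon. On the left-hand side of each reaction stand two molecules. One is the azomethine ylide, with a formal minus charge on the methylene carbon C4 and a formal plus charge on N7, which is double-bonded to C8. The other is the alkyne, which has a methyl group on C2 and bromine on C5. On the right-hand side of each stands one neutral molecule, a five-membered ring with one nitrogen and four carbons. Its ring atoms, in sequence, are N7, C4, C2, C5 and C8. The right-hand side has two bonds that the left-hand side lacks: C8-C5 and C4-C2. No sigma bond is gone, but the triple bond C5-C2 is now a double bond, the carbon-nitrogen double bond at C8 is now a single bond, and both formal charges are gone. The changed group stands directly on C8, an atom that gains a new bond, on the left-hand side and on the right-hand side alike.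

Only the kind of energy changes; level and medium stay B3LYP-D3(BJ)/def2-SVP and the gas phase; either member's reaction energy is a difference between the separate, relaxed molecules of the two sides: right-hand side less left-hand side; a difference of 1.0 kcal/mol or less is too close to call; above that, the lower reaction energy is the more negative or less positive one; reactants and products keep the structures optimised at B3LYP-D3(BJ)/def2-SVP, where their harmonic frequencies are computed as well; in the zero-point-corrected energy each molecule's electronic energy is raised by the zero-point energy of its harmonic vibrations.

Taken in electronic energy, the reaction energy is -74.6 kcal/mol in the acetyl member's case and -77.5 kcal/mol in the cyano member's; the two differ by 2.9 kcal/mol, with the cyano member the lower.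

The reaction energies in the zero-point-corrected energy are -70.9 kcal/mol (the acetyl member) and -73.4 kcal/mol (the cyano member); the difference comes to 2.5 kcal/mol, and the lower value belongs to the cyano member.

Subtracting the acetyl member's reaction energy from the cyano member's gives the energy of a formal exchange: the cyano member's reaction forwards, the acetyl member's backwards.

As the kind of energy changes, the acetyl member's reaction energy shifts by +3.7 kcal/mol, the cyano member's by +4.1 kcal/mol; the difference was -2.9 kcal/mol and becomes -2.5 kcal/mol: a change of 0.4 kcal/mol.

For 545 pairs from 374 reactions of the class, by size, reaction energies shift by 4.8 kcal/mol in the median and differences change by 0.3 kcal/mol; eight in ten differences change by no more than 0.7 kcal/mol; of 468 pairs with a lower member in electronic energy, that member is still the lower in the zero-point-corrected energy in 458, the other one in none, and the call is too close in 10; this pair is part of that count.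

In the case of one more pair from this class, carry the difference in electronic energy over unchanged; eight times out of ten the difference in the zero-point-corrected energy lies within 0.7 kcal/mol of that; the lower member stays the lower in 458 of 468 pairs that can be ranked; one reaction energy alone shifts by 4.8 kcal/mol in the median, at least double the 0.3 kcal/mol of a difference; the counts compare one setting with the other and give no verdict on the harmonic treatment.

This pair: a change of 0.4 kcal/mol in the difference, within the 0.7 kcal/mol that covers eight pairs in ten; the ranking is the same both times: the cyano member lies lower in electronic energy and in the zero-point-corrected energy.

How often such an estimate holds was counted on some computed cases of the class; for further cases it may hold less often.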